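`C[C:9]#[N+:1][N-:8]c1ccccc1.CCO[C:2]#[CH:4]`

Two bonds have to be made in this step, C9-C4 and N8-C2, and none has to be broken outright: `C[C:9]#[N+:1][N-:8]c1ccccc1.CCO[C:2]#[CH:4]>>CCO[c:2]1[n:8](-c2ccccc2)[n:1][c:9](C)[cH:4]1`. The step drawn here, read from left to right, is a 1,3-dipolar cycloaddition of a nitrile imine to an alkyne.

Start with the nitrile imine. Its chain of heavy atoms runs from the methyl group through C9 and N1 to N8. C9 is joined to N1 by a triple bond, N1 bears the formal positive charge, and N8 bears the formal negative charge along with the phenyl group. In the alkyne, C4 is the terminal carbon and holds its hydrogen, while C2 carries the ethoxy group through oxygen. C4-C2 is drawn as a triple bond too.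

Now read the right-hand side. The drawn product holds a five-membered ring made of three carbons and two nitrogens, and it carries no formal charges. Going round that ring, the atoms stand in the sequence C2, N8, N1, C9, C4. The new bond C9-C4 joins the methyl-bearing carbon to the terminal alkyne carbon, and the new bond N8-C2 joins the phenyl-bearing nitrogen to the ethoxy-bearing carbon. The phenyl group thus stays on N8, next to C2 with its ethoxy group, the methyl group stays on C9, and the hydrogen stays on C4. N1 takes on no new partner and lies between N8 and C9.

Now to the path itself. What follows is electronic energy at B3LYP-D3(BJ)/def2-SVP in the gas phase wherever nothing else is named, with each barrier counted from the complex of the two partners. Bond orders are Wiberg bond orders in the IAO basis. The atoms to watch are C9, C4, N8 and C2. 2% into the stretch of the path in which the bonds change, the electronic energy at B3LYP-D3(BJ)/def2-SVP in the gas phase stands at 11.1 kcal/mol above the complex of the two partners; C9-C4 is 2.56 Å long (bond order 0.08), N8-C2 is 2.65 Å long (0.06).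

Where does the transition state lie? The transition state lies at 16% of the stretch of the path in which the bonds change.

How high is it? The climb comes out as a 12.8 kcal/mol barrier in electronic energy above the complex of the two partners at B3LYP-D3(BJ)/def2-SVP in the gas phase, and beside it stands a 14.7 kcal/mol barrier in electronic energy above the complex of the two partners at ωB97M-V/def2-TZVP//B3LYP-D3(BJ)/def2-SVP in the gas phase.

How far have the bond changes come at that saddle point? Judged by how far the bond changes have come at the transition state, 14% on average (under 40% early, over 60% late), the transition state is early; the per cent of the stretch says where it lies on the way, which is another measure. The path runs in one stage.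

Now look once more at C9, C4, N8 and C2. 98% into the stretch of the path in which the bonds change, the electronic energy at B3LYP-D3(BJ)/def2-SVP in the gas phase stands at 85.8 kcal/mol below the complex of the two partners; C9-C4 is 1.45 Å long (bond order 1.23), N8-C2 is 1.46 Å long (1.09). The point at 98% of that stretch is not the path's end: its energy stands 17.1 kcal/mol above the minimum at the product end of the path. The calculation gives a -102.9 kcal/mol reaction energy in electronic energy between the minima at the two ends of the path at B3LYP-D3(BJ)/def2-SVP in the gas phase.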